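Look at what is drawn on the board: `CCCC[C@H](c1[nH]c2cc(C)c(C(=O)O)cc2c1CCc1ccccc1)[OH:9].CC(C)[C:8](=O)[n+:2]1ccc(N2CCCC2)cc1.CC(=O)[O-:7]>>CCCC[C@H](c1[nH]c2cc(C)c(C(=O)O)cc2c1CCc1ccccc1)[O:9][C:8](=O)C(C)C.CC(=O)[OH:7].c1c[n:2]ccc1N1CCCC1`. The change drawn is an acyl transfer from an acyl pyridinium ion to an alcohol, with a carboxylate taking the proton.

Read the left side with me. The substrate has a carbon that bears a butyl chain, an indole ring and a hydroxyl group, and in that hydroxyl group O9 carries H9. The indole ring also bears a methyl group, a carboxylic acid and a phenylethyl chain. In the isobutyryl pyrrolidinopyridinium, the acyl carbon C8 sits on the ring nitrogen N2, which bears the positive charge, and a five-membered pyrrolidine ring stands on the pyridine ring opposite N2. The acetate carries the negative charge, and one of its oxygens is O7. Now the right side. O9 is bonded to the isobutyryl group in an ester, the former H9 sits on O7 in acetic acid, and N2 is a neutral ring nitrogen. Which bonds change? O9-C8 forms and H9-O7 forms, while C8-N2 breaks and O9-H9 breaks.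

What would you say from the drawing alone? The forecaster was shown the drawings, the changing bonds, the method and what was asked, but no number. The forecaster pictured a tight ion pair in the gas phase. It expected a single concerted event at the highest point, with O9 attacking C8 while H9 moved to O7. The forecaster judged that loss of the pyridine should be easy, so the addition with the proton shift should control the barrier. The forecaster reasoned that electrostatic attraction in the pair and charge neutralisation should ease the barrier. It also thought that the isopropyl group at C8 and the reorganisation of the tight pair should keep the barrier from vanishing. Where should the proton sit? The forecaster reasoned that O9 should become far more acidic as it bonds to C8. The forecaster expected H9 at the transition state to be roughly shared, and to lie closer to O7 than to O9.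

Now turn to the calculation. The neural network potential OrbMol v2 supplied both geometries and energies. The potential imitates ωB97M-V with def2-TZVPD. A small network taught on similar steps at the potential's target DFT level corrected each electronic energy. Gas-phase electronic energy is meant, measured from the path's first minimum; at the start of the path the molecules form a single complex.

What is the barrier? The calculation arrives at an activation barrier of 7.3 kcal/mol. The blind forecast of 9.0 kcal/mol for the barrier proved 1.7 kcal/mol too high. For the step as a whole, you get an energy of reaction of -12.9 kcal/mol between the path's two minima, where the products lie together as one complex. The barrier starts from a single conformer and arrangement of the partners, and a lower one is not ruled out.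

Next, the geometry. Bond orders are Wiberg's, computed with GFN2-xTB. What surrounds C8? In the reactant you read C8-N2 measuring 1.48 Å at the reactant end of the path, and the saddle point has a C8-N2 separation of 1.55 Å at the saddle. On the oxygen side of C8, the saddle point shows O9-C8 of length 1.81 Å at the transition state, and the product has an O9-C8 separation of 1.36 Å in the path's last minimum. The bond orders there are O9-C8 with a bond order of 0.43 at the saddle and C8-N2 with a bond order of 0.78.

And the proton? Around H9 the bond orders are O9-H9 with a bond order of 0.44 and H9-O7 with a bond order of 0.37. In the reactant you find an O9-H9 separation of 0.99 Å at the reactant end, and the saddle point has O9-H9 measuring 1.16 Å at the saddle point. The guess of 1.28 Å for O9-H9 turned out 0.12 Å too long. On the acetate side, the product shows H9-O7 of length 0.99 Å at the end of the path, and the saddle point has H9-O7 of length 1.25 Å in the transition state. The forecast of 1.15 Å for H9-O7 proved 0.10 Å too short. Zero-point energy is left out of the electronic energies, while a hydrogen moves in this step. A hydrogen bond that is not drawn joins a hydrogen on nitrogen that stays on its atom to an oxygen (two bonds from O7) at all three points. The path ends with the pyridine off the carbon, and a shallow adduct in between cannot be ruled out at the reference level.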